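`C[C:8]#[N:7].N[CH:5](O)[OH:6]`

Let us start with the bonds. Two have to be made: H5-C8 forms and H6-N7 forms. Two have to go: C5-H5 breaks and O6-H6 breaks. On the board the two reactants are `C[C:8]#[N:7]` and `N[CH:5](O)[OH:6]`, and the products are `N[C:5](O)=[O:6]` and `C/[CH:8]=[N:7]/[H]`.

We read the rest off the drawings. C5 carries an amino group, a hydroxyl group, the hydrogen H5 and the oxygen O6, and O6 carries H6. Both hydrogens leave that one molecule. H5 goes to the nitrile carbon C8 and H6 goes to the nitrile nitrogen N7. As drawn, C5-O6 rises to a double bond. As drawn, C8-N7 is a triple bond on the left and a double bond on the right. We count the reacting atoms round: C5, H5, C8, N7, H6, O6. At the saddle point these form a ring of six atoms.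

The saddle point and the minima on both sides are optimised at B3LYP-D3(BJ)/def2-SVP, and the other levels are single points on those structures. Now we need a convention for the energies: what follows is electronic energy at B3LYP-D3(BJ)/def2-SVP in the gas phase wherever nothing else is named, with each barrier counted from the separated molecules.

What is open? How high is the barrier at the level of the optimisation? What do the other three levels give for it? And by how much does the number move from one level to the next?

We take the same functional with and without its correction, then the two others with their own basis set. For this double hydrogen transfer, with the saddle point and the minima on both sides kept as optimised at B3LYP-D3(BJ)/def2-SVP, the barrier in electronic energy above the separated molecules in the gas phase comes to 27.7 kcal/mol at B3LYP/def2-SVP, 36.4 kcal/mol at M06-2X/def2-TZVP, 35.9 kcal/mol at ωB97M-V/def2-TZVP and 24.0 kcal/mol at B3LYP-D3(BJ)/def2-SVP.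

The reaction energies get their own moment. At the level of the optimisation the calculation gives a reaction energy of -22.8 kcal/mol in electronic energy between the separate, relaxed molecules of the two sides at B3LYP-D3(BJ)/def2-SVP in the gas phase. Next on the board is a reaction energy of -22.8 kcal/mol in electronic energy between the separate, relaxed molecules of the two sides at B3LYP/def2-SVP//B3LYP-D3(BJ)/def2-SVP in the gas phase. Then we write a reaction energy of -15.2 kcal/mol in electronic energy between the separate, relaxed molecules of the two sides at M06-2X/def2-TZVP//B3LYP-D3(BJ)/def2-SVP in the gas phase. The fourth entry is a reaction energy of -17.6 kcal/mol in electronic energy between the separate, relaxed molecules of the two sides at ωB97M-V/def2-TZVP//B3LYP-D3(BJ)/def2-SVP in the gas phase.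

Now the shifts of the barrier, in the same order of levels. According to the calculation, going from B3LYP-D3(BJ)/def2-SVP to B3LYP/def2-SVP//B3LYP-D3(BJ)/def2-SVP, in electronic energy in the gas phase, raises the barrier, counted from the separated molecules, by 3.7 kcal/mol. For the next functional, going from B3LYP-D3(BJ)/def2-SVP to M06-2X/def2-TZVP//B3LYP-D3(BJ)/def2-SVP, in electronic energy in the gas phase, raises the barrier, counted from the separated molecules, by 12.4 kcal/mol. And for the remaining one, going from B3LYP-D3(BJ)/def2-SVP to ωB97M-V/def2-TZVP//B3LYP-D3(BJ)/def2-SVP, in electronic energy in the gas phase, raises the barrier, counted from the separated molecules, by 11.9 kcal/mol.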